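`C[CH:1]=[N+:7]=[N-:8].C[C:5]#[C:4]CO>>C[C@@H:1]1[N:7]=[N:8][C:5](C)=[C:4]1CO`

`C[CH:1]=[N+:7]=[N-:8].C[C:5]#[C:4]C(F)(F)F>>C[C@@H:1]1[N:7]=[N:8][C:5](C)=[C:4]1C(F)(F)F`

As drawn, from left to right, either reaction is a 1,3-dipolar cycloaddition of a diazo compound to an alkyne.

Same in both: the diazo partner, diazoethane. Its carbon C1 carries a methyl group and a hydrogen and is doubly bonded to N7, which has the formal plus charge; N7 is doubly bonded to the terminal N8, which has the formal minus charge. The other partner is an alkyne in both cases, with C4 and C5 joined by the triple bond and a methyl group on C5. In both reactions two bonds form: C1-C4 and N8-C5. No bond breaks as drawn. C1-N7 drops to a single bond, and C4-C5, triple in the alkyne, is drawn double in the product. The one change sits on C4: the hydroxymethyl member has a hydroxymethyl group there, the trifluoromethyl member a trifluoromethyl group. That puts the varied group directly on an atom that takes on a new bond, with C5 next door. Each product is a five-membered ring of C1, N7, N8, C5 and C4, its two nitrogens adjacent and doubly bonded to each other. C1 is now a stereocentre bearing its hydrogen and methyl group.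

Which barrier is the lower is said only for gaps over 1.0 kcal/mol; the numbers compared are electronic energies at B3LYP-D3(BJ)/def2-SVP; a barrier means, for both members, the height above the separated molecules; each structure is the one optimised in the gas phase, with the solvent model added by a single-point calculation.

The hydroxymethyl member comes to a barrier of 12.3 kcal/mol in the gas phase, the trifluoromethyl member to one of 6.1 kcal/mol: the trifluoromethyl member has the lower barrier, by 6.2 kcal/mol.

In a conductor-like polarizable continuum model of acetonitrile the barrier is 13.5 kcal/mol for the hydroxymethyl member and 7.8 kcal/mol for the trifluoromethyl member: the trifluoromethyl member has the lower barrier, by 5.7 kcal/mol.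

The change from the gas phase to the conductor-like model of acetonitrile moves the hydroxymethyl member's barrier by +1.2 kcal/mol and the trifluoromethyl member's by +1.7 kcal/mol; the gap, the trifluoromethyl member's barrier less the hydroxymethyl member's, goes from -6.2 kcal/mol to -5.7 kcal/mol: a move of 0.5 kcal/mol.

Taking the counted pairs of the class together, 326 pairs of 312 reactions, a gap moves by 0.6 kcal/mol in the median where a barrier moves by 1.5 kcal/mol (sizes alone), and by 1.4 kcal/mol or less in eight pairs of ten; where the gap is called in the gas phase, in 225 pairs, the order holds in the conductor-like model of acetonitrile in 203, turns in 1 and is too close to call in 21; the count takes in this pair too.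

With a further pair of the class in view, take the gap in the gas phase as the estimate of the gap in the conductor-like model of acetonitrile, usually to within 1.4 kcal/mol; against a gap's 0.6 kcal/mol, a barrier's own median move is 1.5 kcal/mol: twice as much or more; these numbers leave aside how near the continuum model comes to the truth.

For this pair the gap's move is 0.5 kcal/mol: within the 1.4 kcal/mol that covers eight cases of ten; the order of the two holds, with the trifluoromethyl member the lower in the gas phase as in the conductor-like model of acetonitrile.

How often such an estimate holds was counted on some computed cases of the class; for further cases it may hold less often.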